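`C[Si](C)(C)[C@H:9]1[CH:3]=[CH:7][O:2]1>>C[Si](C)(C)/[CH:9]=[CH:3]/[CH:7]=[O:2]`

`F[C@@H:9]1[CH:3]=[CH:7][O:2]1>>F/[CH:9]=[CH:3]/[CH:7]=[O:2]`

As drawn, from left to right, either reaction is a four-electron ring opening of a 2H-oxete.

The single change between the two structures is the group on C9: the trimethylsilyl member carries a trimethylsilyl group there, joined through silicon, and the fluoro member carries a fluorine atom. Each reactant is a four-membered ring holding one oxygen and three carbons. The ring runs O2, C7, C3, C9 and back to O2, with a double bond between C7 and C3; C9 is its saturated carbon and bears one hydrogen besides the varied group. In both members O2-C9 breaks, and no new bond forms between atoms that were apart. As drawn, C7-C3 drops to a single bond, C3-C9 rises to a double bond and O2-C7 rises to a double bond. The varied group sits directly on C9, an atom that loses a bond. Each product is an open-chain unsaturated aldehyde, with C7 as the aldehyde carbon and the varied group still on C9.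

Two barriers that lie 1.0 kcal/mol or less apart count as too close to call; the barriers are told at B3LYP-D3(BJ)/def2-SVP, in the gas phase, all of them; both kinds of energy are asked on one set of geometries, optimised at B3LYP-D3(BJ)/def2-SVP, with the harmonic frequencies from there; a barrier means, for both members, the height above the reactant at its lowest located minimum; for the free energies every molecule counts as an ideal gas at 1 atm and 298.15 K.

The trimethylsilyl member comes to a barrier of 25.4 kcal/mol in electronic energy, the fluoro member to one of 18.5 kcal/mol, a gap of 6.9 kcal/mol with the fluoro member as the lower.

In free energy, the trimethylsilyl member has a barrier of 23.1 kcal/mol and the fluoro member one of 17.3 kcal/mol: the two lie 5.8 kcal/mol apart, and the fluoro member has the lower barrier.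

The change from electronic energy to free energy moves the trimethylsilyl member's barrier by -2.3 kcal/mol and the fluoro member's by -1.2 kcal/mol; the fluoro member's barrier less the trimethylsilyl member's makes a gap of -6.9 kcal/mol before the change and of -5.8 kcal/mol after, a move of 1.1 kcal/mol.

Over 368 counted pairs, made of 264 reactions of this class, a barrier's move has a median size of 1.9 kcal/mol, a gap's move one of 0.4 kcal/mol, and eight of ten gaps move by no more than 1.0 kcal/mol; 296 of the pairs have a gap that is called in electronic energy: in free energy the order is kept in 282 of these, turned round in none and too close to call in 14; this pair is one of those counted.

Turning to a further pair of the class, take the gap in electronic energy as the estimate of the gap in free energy, usually to within 1.0 kcal/mol; against a gap's 0.4 kcal/mol, a barrier's own median move is 1.9 kcal/mol: twice as much or more; the 1.0 kcal/mol comes from the spread of the gaps' moves and holds nothing of the error of the harmonic treatment.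

This pair's own move of the gap, 1.1 kcal/mol, lies beyond the 1.0 kcal/mol of eight in ten; and the order stands: the lower barrier is the fluoro member's in electronic energy and in free energy.

How often such an estimate holds was counted on some computed cases of the class; for further cases it may hold less often.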